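Which bonds have to be made and which broken in `CO/[CH:9]=[CH:7]\[CH:8]=[CH2:3].C[C:1]#[C:2]C#N>>CO[C@H:9]1[CH:7]=[CH:8][CH2:3][C:2](C#N)=[C:1]1C`?

The step drawn here, read from left to right, is a Diels-Alder reaction with an alkyne as the dienophile.

Two new bonds are needed, C3-C2 and C9-C1, and none breaks. Bonds already present change in order: C3-C8 drops to a single bond, C7-C9 drops to a single bond, C8-C7 rises to a double bond, and the triple bond C2-C1 becomes a double bond.

Which molecule supplies which atoms? The conjugated diene `[CH2:3]=[CH:8]/[CH:7]=[CH:9]\OC` supplies the chain C9, C7, C8 and C3, with C3 as its methylene end. The alkyne `C[C:1]#[C:2]C#N` supplies C1 and C2.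

What sits at the reacting atoms? C9 carries a methoxy group and one hydrogen, and C3 carries two hydrogens. C1 carries a methyl group, and C2 carries a cyano group. C7 and C8 each carry one hydrogen.

What is new in the product `CO[C@H:9]1[CH:7]=[CH:8][CH2:3][C:2](C#N)=[C:1]1C`? It has a six-membered carbon ring, in which C9 is a stereocentre, drawn with one configuration, and C3 is a ring methylene.

In this class two molecules meet at the saddle point; its barriers here are measured from the separated molecules, at B3LYP-D3(BJ)/def2-SVP, gas phase, on that level's own geometries and harmonic frequencies.

No vibration is ever at rest; what all of them keep at absolute zero is the zero-point energy, and its change enters the barrier.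

For this step the calculation gives 20.1 kcal/mol in electronic energy and 21.6 kcal/mol with zero-point energy: its correction is +1.5 kcal/mol.

The corrections of 377 counted steps of the class have a median of +1.1 kcal/mol; four fifths lie from +0.8 kcal/mol to +1.5 kcal/mol; the step told here lies at the upper end of that range.

The rule to carry over: electronic barrier plus 1.1 kcal/mol gives the barrier with zero-point energy, within 0.4 kcal/mol for at least four in five counted steps.

The rule's answer for this step is 21.2 kcal/mol, the calculated barrier 21.6 kcal/mol; they part by 0.4 kcal/mol: inside the margin.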